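Question: for the addition of `C/[CH:1]=[CH:5]\O` to `[H]/N=[CH:8]\[NH:2]O`, which gives `[H]/N=C\[C@H](C)[C@H](O)NO`, how high is the barrier, how long are the forming bonds at the saddle point, and where between the two sides does the saddle point stand?

The forecaster thought at once of a four-centre insertion of the enol double bond into the carbon-nitrogen single bond of the second reactant. The drawn structures give the frame for that thought. C1 carries the methyl group and C5 the hydroxyl group. C8 is double-bonded to the imine nitrogen and single-bonded to N2, and N2 carries a hydroxyl group of its own. In the product, C1-C8 is a new bond, C5-N2 is a new bond, and N2-C8 is lost. The four reacting atoms make up a four-membered ring at the transition state, and the product side is one open-chain molecule.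

The forecaster reasoned that the enol oxygen would push electron density onto C1. It expected C1 to attack C8, which it thought to be activated by the neighbouring imine nitrogen. The forecaster pictured positive character on C5, held by the hydroxyl oxygen there, and expected N2 to capture that centre. To the forecaster, the hydroxyl group on N2 would make this nitrogen a poorer nucleophile but a better leaving group. On the barrier, the forecaster argued that a small four-centre arrangement would be costly and would offer poor orbital overlap. It expected the push from the enol oxygen and the pull from the imine to take something off that cost. It also expected the lost conjugation of the amidine to remain as a price. On the geometry, the forecaster expected C1-C8 to be the more advanced of the two forming bonds. It guessed a length for each of them. The forecaster concluded that a step with one breaking and two forming bonds should have a central transition state.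

Now the calculation, geometry before energy. The saddle point shows 1.77 Å for C1-C8 and 2.00 Å for C5-N2 and 1.57 Å for N2-C8 at the transition state. For what comes next, the bond orders are of Wiberg's kind, in the IAO basis and the charges are IAO charges, at B3LYP-D3(BJ)/def2-SVP on the data set's geometries. On how far each bond has come: C1-C8 stands at 63% of its change in bond order at the transition state, and C5-N2 stands at 42% of its change in bond order. For the breaking bond, N2-C8 stands at 32% of its change in bond order. Over the set, on average the three forming and breaking bonds stand at 46% of their change in bond order. The former double bond appears as C5-C1 with a bond order of 1.16. The charges give C1 with a charge of -0.22 e and C5 with a charge of 0.17 e.

On the energies, what follows is electronic energy at B3LYP-D3/TZVP in the gas phase wherever nothing else is named, with each barrier counted from the separate reactants, each as the data set optimised it on its own. The energies are the RGD1 data set's own, at B3LYP-D3/TZVP; the set assigned the saddle point to this reaction with a trained classifier and reports no path followed from it at a DFT level; bond orders and charges are ours, at B3LYP-D3(BJ)/def2-SVP on the data set's geometries. The calculation gives a 51.7 kcal/mol barrier in electronic energy at B3LYP-D3/TZVP in the gas phase (above the separate reactants, each as the data set optimised it on its own). Between the two sides it gives a reaction energy of -18.3 kcal/mol in electronic energy at B3LYP-D3/TZVP in the gas phase (between the molecules of the two sides, each as the data set optimised it on its own). For the back reaction it gives a reverse barrier of 69.9 kcal/mol in electronic energy at B3LYP-D3/TZVP in the gas phase (above the product as the data set optimised it on its own).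

The verdicts come item by item. On the height: the blind forecast of 38.0 kcal/mol for the barrier in electronic energy at B3LYP-D3/TZVP in the gas phase (above the separate reactants, each as the data set optimised it on its own) came out 13.7 kcal/mol too low. On the carbon-carbon distance: the blind forecast of 2.15 Å for C1-C8 at the transition state came out 0.38 Å too long. On the carbon-nitrogen distance: the forecast of 2.05 Å for C5-N2 came out 0.05 Å too long, which counts as a hit. On the place of the saddle point: the blind forecast that the transition state would be central holds: the transition state is central.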